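Student: In `C#CC[C@@H:5]([C:8]#[CH:7])[OH:1]>>C#CC[CH:5]=[C:8]=[CH:7][OH:1]`, what has to happen to the hydroxyl group, and how high is the price?

Tutor: Look at the drawn structures. In the reactant `C#CC[C@@H:5]([C:8]#[CH:7])[OH:1]`, C5 is a saturated carbon that bears the hydroxyl oxygen O1, a hydrogen, a propargyl group and the ethynyl unit made of C8 and C7. C7 is the terminal alkyne carbon and bears one hydrogen. In the product `C#CC[CH:5]=[C:8]=[CH:7][OH:1]`, the oxygen sits on C7. Two bonds are exchanged: O1-C7 forms and O1-C5 breaks. Between them, C8-C7 drops to a double bond and C5-C8 rises to a double bond, which gives the allene. The reacting atoms O1, C5, C8 and C7 make a ring of four atoms at the saddle point.

What would one guess from the structures alone? The forecaster reasoned that the oxygen would have to bridge a tight four-membered arrangement, and it reasoned that the alkyne unit would have to bend out of line. The forecaster thought that both carbon-oxygen bonds would be partly lost at once, so it expected a costly climb. The forecaster judged that neither the propargyl group on C5 nor the hydrogen on C7 could support charge. It expected the two sides to be close in energy, so the oxygen should sit roughly equidistant from both carbons. The forming bond was expected to be marginally shorter and very slightly ahead, because the forecaster thought that it finishes as a shorter bond to a trigonal carbon.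

Bond orders (Wiberg, IAO basis) and IAO charges are ours, at B3LYP-D3(BJ)/def2-SVP on the geometries of the data set of Grambow, Pattanaik and Green, as is any energy named at that level. The saddle point and the energies at B97-D3/def2-mSVP are that set's own: electronic energies with zero-point energy in the gas phase, each side as the set optimised it. The set checked that the motion of the imaginary mode fits the bonds that change, and it reports no path followed down from the saddle point.

How does the ring look at the saddle point? On the two distances to oxygen: O1-C7 at the transition state, 1.76 Å, and O1-C5, 1.79 Å, are about the same. For the forming bond, the blind forecast of 1.95 Å for O1-C7 at the transition state is 0.19 Å longer than the calculated value. For the breaking bond, the forecast of 2.05 Å for O1-C5 is 0.26 Å longer than the calculated value. For reference, the calculation gives O1-C5 at 1.42 Å in the reactant, and O1-C7 at 1.38 Å in the product.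

How far has each bond changed? In bond order, O1-C7 stands at 53% of its change in bond order at the transition state, and O1-C5 stands at 41% of its change in bond order. On these two bonds: the blind forecast that O1-C7 would be further along than O1-C5 at the transition state has the numbers leaning in its favour: they put O1-C7 ahead, though not by enough on every measure for a firm call. On the saddle point as a whole: this is a central transition state. The carbon frame there shows C8-C7 with a bond order of 2.11 at the transition state and C5-C8 with a bond order of 1.20.

Now the price. The calculation gives a 58.8 kcal/mol barrier above the reactant. On that height: the blind forecast of 52.0 kcal/mol for the barrier lies 6.8 kcal/mol under the calculated value. Between the two sides the calculation gives a reaction energy of -4.3 kcal/mol. For the way back it gives a reverse barrier above the product that comes to 63.1 kcal/mol.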